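`C[Si](C)(C)[c:9]1[cH:7][cH:3]oc(=O)[cH:5]1.Br[C:6]#[CH:4]`

Notes to self on this pyrone and its alkyne partner. On the pyrone the two carbons to watch are C3 and C5. C3 carries one hydrogen and is bonded to the ring oxygen. C5 carries one hydrogen and sits between the carbonyl carbon of the ester group and C9. C9 holds the trimethylsilyl group, and C7, with its hydrogen, links C9 to C3. On the alkyne, C6 carries the bromine and C4 carries a hydrogen. Drawn, the pyrone is a six-membered ring.

The step, with labels: `C[Si](C)(C)[c:9]1[cH:7][cH:3]oc(=O)[cH:5]1.Br[C:6]#[CH:4]>>C[Si](C)(C)[C:9]1=[CH:7][C@@H:3]2OC(=O)[C@H:5]1[CH:4]=[C:6]2Br`. As drawn, from left to right, this step is a Diels-Alder reaction of a 2-pyrone with an alkyne.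

Reading across the arrow, two bonds form: C5-C4 and C3-C6. So the bromine-bearing carbon C6 ends up on C3, the carbon with the ring oxygen, and C4 ends up on C5, the carbon beside the carbonyl carbon. Drawn with localised bonds, the pyrone has double bonds at C5-C9 and C7-C3; in the product both drop to a single bond, and C9-C7 rises to a double bond. C4-C6, triple in the alkyne, is double in the product, with the bromine still on C6. The carbon ring of the product runs C3, C7, C9, C5, C4, C6, and the oxygen and carbonyl carbon of the ester group link C3 to C5 as a bridge.

Barriers are counted from the complex of the two partners; unless something else is named they are given in electronic energy, in the gas phase, at B3LYP-D3(BJ)/def2-SVP. The bond orders are of Wiberg's kind, in the IAO basis.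

Where does the transition state lie? The transition state lies at 38% of the stretch of the path in which the bonds change. Take C5-C4 and C3-C6 at that spot: at 38% of the stretch of the path in which the bonds change the electronic energy at B3LYP-D3(BJ)/def2-SVP in the gas phase is 24.2 kcal/mol above the complex of the two partners, with C5-C4 at 2.28 Å (bond order 0.30), C3-C6 at 2.26 Å (0.30).

How high is the barrier? The step has a 24.2 kcal/mol barrier in electronic energy above the complex of the two partners at B3LYP-D3(BJ)/def2-SVP in the gas phase. Beside it stands a 26.8 kcal/mol barrier in electronic energy above the complex of the two partners at ωB97M-V/def2-TZVP//B3LYP-D3(BJ)/def2-SVP in the gas phase.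

How far have the two forming bonds come at the transition state? The two forming bonds have made 30% of their change in bond order at the transition state, on average: by that measure (under 40% early, over 60% late) it is early; where it lies on the way, in per cent of the stretch, is another measure.

Then C5-C4 and C3-C6 again: at 97% of the stretch of the path in which the bonds change the electronic energy at B3LYP-D3(BJ)/def2-SVP in the gas phase is 25.5 kcal/mol below the complex of the two partners, with C5-C4 at 1.68 Å (bond order 0.90), C3-C6 at 1.60 Å (0.94). The point at 97% of that stretch is not the path's end: its energy stands 13.6 kcal/mol above the minimum at the product end of the path. The calculation gives a reaction energy of -39.1 kcal/mol in electronic energy between the minima at the two ends of the path at B3LYP-D3(BJ)/def2-SVP in the gas phase.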